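`O=[C:1]([CH:6]=[N+:7]=[N-:8])[CH2:3]C1OCCO1`

A: Start with the drawn structures. Both reactants are diazo ketones: the carbonyl carbon C1 carries the diazo carbon C6 on one side and the methylene carbon C3 on the other. The diazo unit is C6, N7 and N8, with a positive formal charge on N7 and a negative one on N8. The step runs as `O=[C:1]([CH:6]=[N+:7]=[N-:8])[CH2:3]C1OCCO1>>[N:8]#[N:7].O=[C:1]=[CH:6][CH2:3]C1OCCO1`.

B: And what differs between the two?

A: One group, the one on C3. The first member carries a dioxolane ring there, the second a pyridine ring. In the first group the ring carbon attached to C3 stands between two oxygens; in the second it stands next to the ring nitrogen. C3 is itself a reacting atom: C3-C6 forms, while C3-C1 and C6-N7 break. Dinitrogen leaves and a ketene stays.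

B: What would one expect from the structures alone?

A: The forecaster pictured C3 as briefly electron-deficient during its move from C1 to C6. It reasoned that the pyridine ring would spread that charge through its pi system. It argued that the two oxygens of the other ring would withdraw electrons from C3 and would offer no pi system. The forecaster expected the 2-pyridyl member to have the lower barrier, and it guessed a size for the gap as well.

B: And the energies?

A: Barriers are counted from the reactant at its lowest located minimum; unless something else is named they are given in electronic energy, in the gas phase, at ωB97M-V/def2-TZVP//B3LYP-D3(BJ)/def2-SVP. The blind forecast that the 2-pyridyl member would have the lower barrier does not hold: the barrier in electronic energy above the reactant at its lowest located minimum at ωB97M-V/def2-TZVP//B3LYP-D3(BJ)/def2-SVP in the gas phase for the 1,3-dioxolan-2-yl member, 32.4 kcal/mol, is lower than that for the 2-pyridyl member, 33.7 kcal/mol. On the size of the gap, the blind forecast of 2.0 kcal/mol for the gap by which the 2-pyridyl member would lie below the other, both barriers taken in electronic energy above the reactant at its lowest located minimum at ωB97M-V/def2-TZVP//B3LYP-D3(BJ)/def2-SVP in the gas phase, came out 3.3 kcal/mol too large.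

B: Put that as one step from member to member.

A: The barrier in electronic energy above the reactant at its lowest located minimum at ωB97M-V/def2-TZVP//B3LYP-D3(BJ)/def2-SVP in the gas phase of the 2-pyridyl member lies 1.3 kcal/mol above that of the 1,3-dioxolan-2-yl member.

B: Now the transition states. The group stands on C3. Which bonds come next?

A: The two at C3, namely C3-C1 and C3-C6. The bond orders are of Wiberg's kind, in the IAO basis and the charges are IAO charges, at B3LYP-D3(BJ)/def2-SVP. The optimised structure has 2.21 Å for C3-C6 and 1.59 Å for C3-C1 and 2.22 Å for C6-N7 at the transition state of the 1,3-dioxolan-2-yl member. Its counterpart has 2.23 Å for C3-C6 and 1.61 Å for C3-C1 and 2.14 Å for C6-N7 at the transition state of the 2-pyridyl member. The two members are about the same in the C3-C6 distance, the C3-C1 distance, the charge on C3, the charge on C1, the charge on C6 and the charge on N7, all at the transition state.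

B: And the bond to the departing nitrogen?

A: C6-N7 at the transition state of the 2-pyridyl member, 2.14 Å, is shorter than that bond at the transition state of the 1,3-dioxolan-2-yl member, 2.22 Å.

B: How do the bonds stand against each other inside each member?

A: At the transition state of the 1,3-dioxolan-2-yl member, C3-C6 is less advanced than C6-N7, and at the transition state of the 1,3-dioxolan-2-yl member, C3-C1 is less advanced than C6-N7. Turning to the other member, at the transition state of the 2-pyridyl member, C3-C6 is less advanced than C6-N7, and at the transition state of the 2-pyridyl member, C6-N7 is further along than C3-C1. C3-C1 and C3-C6 are about equally far along at the transition state of the 2-pyridyl member.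

B: Where along the path does each saddle point sit?

A: The transition state of the 1,3-dioxolan-2-yl member is central, and the transition state of the 2-pyridyl member is early.

B: And where does the step end?

A: At the end of the step, the reaction energy in electronic energy between the separate, relaxed molecules of the two sides at ωB97M-V/def2-TZVP//B3LYP-D3(BJ)/def2-SVP in the gas phase for the 1,3-dioxolan-2-yl member, -35.3 kcal/mol, is lower than that for the 2-pyridyl member, -31.5 kcal/mol.

B: What about the barriers from the geometry calculations themselves?

A: The barrier in electronic energy above the reactant at its lowest located minimum at B3LYP-D3(BJ)/def2-SVP in the gas phase for the 1,3-dioxolan-2-yl member, 44.4 kcal/mol, and that for the 2-pyridyl member, 44.1 kcal/mol, are about the same.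

B: Does the C6-N7 distance at the transition state go along with the barrier in this pair?

A: In this pair the lower barrier in electronic energy above the reactant at its lowest located minimum at ωB97M-V/def2-TZVP//B3LYP-D3(BJ)/def2-SVP in the gas phase goes with the longer C6-N7 distance at the transition state.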